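Look at this reaction with me: `[C@@H]1(O)[C@H](O)[C@@H](Oc2ccc(C[CH:2]=[CH2:9])cc2)O[C@@H](CO)[C@@H]1O.C1CCC([C:3]#[N+:1][O-:8])CC1>>C1C(CCCC1)[C:3]1[CH2:9][C@H:2](Cc2ccc(O[C@@H]3[C@H]([C@H]([C@H]([C@@H](O3)CO)O)O)O)cc2)[O:8][N:1]=1`. The forecaster thought the double bond unactivated, with a methylene group between it and the aryl ring. The forecaster judged that the sugar and the aryl ether would affect the barrier only through the bound pair of partners.

This is a cycloaddition of a nitrile oxide to a terminal alkene. Call the molecule with the double bond the substrate, and its partner the cyclohexyl nitrile oxide. You can read the new connections off the drawing: in the product C9 is bonded to C3 and C2 to O8, C9-C2 drops to a single bond, and C3-N1 is a double bond in place of a triple one.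

The forecaster was shown the drawings, the bonds that change, the method and what was asked, and no number. What would you say about the barrier with only that in hand? The forecaster reasoned that nitrile oxides were reactive dipoles. It reasoned that the linear unit would gain much from bending and from forming two new bonds, but it was mistaken about the bending, which in itself costs energy. It expected a strongly exothermic step and an early transition state. The forecaster pictured the two partners in contact beforehand, with the dipole oxygen drawn to a sugar hydroxyl group or lying against the aromatic ring. It argued that part of that stabilisation would have to be given up at the transition state, and that the barrier would be the higher for it.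

And the two new bonds? The forecaster expected C9-C3 to be the shorter of the two at the saddle point. It reasoned that bonding to oxygen would develop later in this regiochemical sense. It expected the early transition state to leave C2-O8 the longer contact.

Now to the calculation. OrbMol v2 (a neural network potential) provided both energies and geometries. The potential was fitted to ωB97M-V/def2-TZVPD. Geometries and energies both include a correction from a small network trained on similar steps at the potential's target DFT level. Energies are gas-phase electronic energy, measured from the complex of both partners.

What is the barrier, then? The computed step has an activation barrier of 17.1 kcal/mol. The blind forecast of 16.0 kcal/mol for the barrier ended up 1.1 kcal/mol too low. And the energy of the step as a whole? It comes to a -43.7 kcal/mol reaction energy, from the first minimum to the last. The barrier starts from a single arrangement and conformer of the partners, and a lower one may exist.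

Now the bonds. GFN2-xTB supplied the Wiberg bond orders and the charges. What does the saddle point look like in those terms? The two new bonds show a bond order of 0.27 for C9-C3 at the transition state and a bond order of 0.19 for C2-O8. Beside these you read a bond order of 1.69 for C9-C2, a bond order of 2.11 for C3-N1 and a bond order of 1.34 for N1-O8. Where has the charge gone? The substrate has given up electron density at the saddle point, and the cyclohexyl nitrile oxide has taken up electron density at the transition state.

Finally the lengths. For C9-C3 the optimised structures give a C9-C3 distance of 1.50 Å at the product end and a C9-C3 distance of 2.15 Å at the saddle point. The forecast of 2.20 Å for C9-C3 came out 0.05 Å too long. For C2-O8 you have C2-O8 of length 1.45 Å at the path's end and a C2-O8 distance of 2.30 Å in the transition structure. The guess of 2.40 Å for C2-O8 proved 0.10 Å too long.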